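As drawn, the azimine `C/[N:7]=[N+:8](\C)[N-:2]C` carries a methyl group on each of N7, N8 and N2, with the formal positive charge on N8 and the formal negative charge on N2. The alkyne `C[C:3]#[C:4]Br` bears a methyl group on C3 and a bromine on C4. The whole step reads `C/[N:7]=[N+:8](\C)[N-:2]C.C[C:3]#[C:4]Br>>C[N:7]1[N:8](C)[N:2](C)[C:4](Br)=[C:3]1C`.

The step drawn here, read from left to right, is a 1,3-dipolar cycloaddition of an azimine to an alkyne.

Two bonds form, N7-C3 and N2-C4, and they close a ring of five atoms with a double bond between C3 and C4. N7-N8 drops to a single bond.

A blind forecast would start from the substituents. The forecaster reasoned that the methyl groups on the nitrogens would make the dipole electron rich and raise its highest occupied orbital. The forecaster thought that the bromine would lower the unoccupied orbital of the alkyne. The forecaster assumed that a bent azimine would lose little stabilisation on the way to the transition state. The forecaster judged the barrier from these points. For the overall energy, the forecaster argued that trading two pi bonds for two sigma bonds should be strongly favourable. It expected repulsion among the three adjacent nitrogen lone pairs to hold that gain back.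

Barriers are counted from the separated molecules; unless something else is named they are given in electronic energy, in the gas phase, at ωB97M-V/def2-TZVP//B3LYP-D3(BJ)/def2-SVP. For the saddle point, the calculation reaches a barrier in electronic energy above the separated molecules at ωB97M-V/def2-TZVP//B3LYP-D3(BJ)/def2-SVP in the gas phase that comes to 26.0 kcal/mol. The blind forecast of 16.0 kcal/mol for the barrier in electronic energy above the separated molecules at ωB97M-V/def2-TZVP//B3LYP-D3(BJ)/def2-SVP in the gas phase lies 10.0 kcal/mol under the calculated value.

What does the same saddle point look like in other kinds of energy? The first correction brings a barrier in electronic energy with zero-point energy above the separated molecules at ωB97M-V/def2-TZVP//B3LYP-D3(BJ)/def2-SVP in the gas phase that comes to 26.7 kcal/mol. One further correction counts the heat taken up at constant pressure in reaching the saddle point, thermal motion and pressure-volume work included. Next in line stands a barrier in enthalpy above the separated molecules at ωB97M-V/def2-TZVP//B3LYP-D3(BJ)/def2-SVP in the gas phase that comes to 26.3 kcal/mol. The free energy brings a barrier in free energy (harmonic, 1 atm) above the separated molecules at ωB97M-V/def2-TZVP//B3LYP-D3(BJ)/def2-SVP in the gas phase that comes to 38.5 kcal/mol. Going from electronic energy to free energy (harmonic, 1 atm) at B3LYP-D3(BJ)/def2-SVP in the gas phase raises the barrier, counted from the separated molecules, by 12.5 kcal/mol. The treatment of the low modes comes next, with a barrier in free energy (low modes after Grimme, 1 atm) above the separated molecules at ωB97M-V/def2-TZVP//B3LYP-D3(BJ)/def2-SVP in the gas phase that comes to 38.9 kcal/mol. For the other standard state, the harmonic route leads to a barrier in free energy (harmonic, 1 M) above the separated molecules at ωB97M-V/def2-TZVP//B3LYP-D3(BJ)/def2-SVP in the gas phase that comes to 36.6 kcal/mol. The route through the low modes leads to a barrier in free energy (low modes after Grimme, 1 M) above the separated molecules at ωB97M-V/def2-TZVP//B3LYP-D3(BJ)/def2-SVP in the gas phase that comes to 37.1 kcal/mol.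

Where does the step lead? The path ends with a reaction energy in electronic energy between the minima at the two ends of the path at ωB97M-V/def2-TZVP//B3LYP-D3(BJ)/def2-SVP in the gas phase that comes to -51.0 kcal/mol. The geometry method shows a reaction energy in electronic energy between the minima at the two ends of the path at B3LYP-D3(BJ)/def2-SVP in the gas phase that comes to -48.2 kcal/mol. The relaxed molecules show a reaction energy in electronic energy between the separate, relaxed molecules of the two sides at ωB97M-V/def2-TZVP//B3LYP-D3(BJ)/def2-SVP in the gas phase that comes to -58.4 kcal/mol. As to the energy of the whole step, the blind forecast of -40.0 kcal/mol for the reaction energy in electronic energy between the separate, relaxed molecules of the two sides at ωB97M-V/def2-TZVP//B3LYP-D3(BJ)/def2-SVP in the gas phase lies 18.4 kcal/mol over the calculated value.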